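`C1OC(c2ccc(NC(=O)[C@@](CC(C)(C)c3c([c:5]cc(c3)F)OC[CH:8]=[CH2:9])(Cc3cccc(C)c3)O)cc12)=O`

The bonds at issue are C9-C5 and C9-C8, in the reaction `C1OC(c2ccc(NC(=O)[C@@](CC(C)(C)c3c([c:5]cc(c3)F)OC[CH:8]=[CH2:9])(Cc3cccc(C)c3)O)cc12)=O>>c12[c:5](cc(cc1C(C)(C)C[C@](O)(C(=O)Nc1cc3c(cc1)C(=O)OC3)Cc1cc(ccc1)C)F)[CH2:9][CH:8]CO2`. C9-C5 forms, and as drawn no bond breaks outright. C9-C8 becomes a single bond. What happens here is an attack of an aryl radical on an allyl group that closes a six-membered ring.

C5 is the ring carbon that carries the radical, and it bears no hydrogen as drawn. Its neighbouring ring carbon bears the oxygen of the allyl group, and from that oxygen a methylene group leads to C8, with C9 as the terminal methylene. The next ring carbon along from the oxygen-bearing one carries the quaternary carbon with its two methyl groups, and the fluorine stands on the ring two atoms from C5. In the product C8 carries the radical.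

How close do C9 and C5 come at the transition state, and how far has C9-C8 stretched there? What is the barrier, and where does the step finish?

The calculation returns C9-C5 measuring 2.33 Å at the transition state and a C9-C8 distance of 1.35 Å at the saddle point. For comparison, the alkene of the reactant shows C9-C8 measuring 1.32 Å in the path's first minimum. The product shows C9-C8 of length 1.48 Å at the product end of the path and a C9-C5 distance of 1.51 Å at the product end.

For the energies, barriers count from the reactant-side minimum, as gas-phase electronic energy. OrbMol v2 (a neural network potential) produced both energies and geometries. The closure has a barrier that comes to 5.7 kcal/mol. For the step as a whole, the calculation yields a -40.3 kcal/mol reaction energy from start to end of the path. The path was followed from a single starting conformer. The potential aims to copy ωB97M-V/def2-TZVPD.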